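`CC(=O)/[CH:5]=[CH:2]/[CH:9]=[CH2:6].Fc1cc(F)cc([CH:7]=[O:4])c1`

Let us write the bonds on the board: C5-C7 and C6-O4 have to be made in `CC(=O)/[CH:5]=[CH:2]/[CH:9]=[CH2:6].Fc1cc(F)cc([CH:7]=[O:4])c1>>CC(=O)[C@H:5]1[CH:2]=[CH:9][CH2:6][O:4][C@H:7]1c1cc(F)cc(F)c1`, and none has to be broken outright. C7-O4 drops to a single bond. C5-C2 drops to a single bond, C9-C6 drops to a single bond, and C2-C9 rises to a double bond.

As drawn, from left to right, this step is a hetero-Diels-Alder reaction of a diene with a heterodienophile.

Now we read the product. C5 keeps its acetyl group, C7 keeps its difluorophenyl group, and O4 now links C7 to C6. The drawn product is a six-membered ring, running through C5, C2, C9, C6, O4 and C7, and its ring double bond lies between C2 and C9.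

The saddle point and the minima on both sides are optimised at B3LYP-D3(BJ)/def2-SVP, and each other level here is a single point on those geometries. The saddle point is endo, with the acetyl carbonyl group s-cis to the reacting C5-C2 double bond, and its reacting atoms form a ring of six atoms. How high does that saddle point stand over the separated molecules? How far does the number differ from one level to the next? And what does the reaction energy come to at each level?

Unless the sentence names something else, read every energy as electronic energy at B3LYP-D3(BJ)/def2-SVP in the gas phase and every barrier as measured from the separated molecules. The saddle point carries a 17.5 kcal/mol barrier above the separated molecules, in electronic energy at B3LYP-D3(BJ)/def2-SVP in the gas phase. With a single point on those structures, the calculation finds a 22.1 kcal/mol barrier above the separated molecules, in electronic energy at M06-2X/def2-TZVP//B3LYP-D3(BJ)/def2-SVP in the gas phase. A further single point yields an 18.4 kcal/mol barrier above the separated molecules, in electronic energy at PBE0-D3(BJ)/def2-TZVP//B3LYP-D3(BJ)/def2-SVP in the gas phase.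

Now we turn to the two ends of the step, the reactants and the ring product. The optimised minima give a reaction energy that comes to -19.5 kcal/mol between the separate, relaxed molecules of the two sides, in electronic energy at B3LYP-D3(BJ)/def2-SVP in the gas phase. A single point on each minimum brings a reaction energy that comes to -22.1 kcal/mol between the separate, relaxed molecules of the two sides, in electronic energy at M06-2X/def2-TZVP//B3LYP-D3(BJ)/def2-SVP in the gas phase. The remaining level returns a reaction energy that comes to -22.8 kcal/mol between the separate, relaxed molecules of the two sides, in electronic energy at PBE0-D3(BJ)/def2-TZVP//B3LYP-D3(BJ)/def2-SVP in the gas phase.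

Back at the saddle point, we set each barrier against the one from the level of the geometry. From B3LYP-D3(BJ)/def2-SVP to M06-2X/def2-TZVP//B3LYP-D3(BJ)/def2-SVP the barrier, counted from the separated molecules, rises by 4.6 kcal/mol; both barriers are in electronic energy in the gas phase. For the remaining level, from B3LYP-D3(BJ)/def2-SVP to PBE0-D3(BJ)/def2-TZVP//B3LYP-D3(BJ)/def2-SVP the barrier, counted from the separated molecules, moves by 0.9 kcal/mol: the two values count as about the same; both barriers are in electronic energy in the gas phase.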